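How high is the barrier here? That was your question, and we will reach it by way of the drawing. Here is the molecule: `O=C([OH:1])C1CCN(C(=O)c2cccc([C:9]([N:2]3[CH2:4][CH2:10][CH:7]([C:11](=O)[OH:5])[CH2:3][CH2:6]3)=[O:8])c2)CC1`. Behind both geometries and energies stands a neural network potential, OrbMol v2. Start by finding the part that moves and reading its labels in order: C3-C6, C6-N2, N2-C4, C4-C10, C10-C7 and C7-C3 complete the ring. The motion is a piperidine ring leaving its chair. Now look at what sits on that ring. C7 carries C11, the carbon of a carboxylic acid whose hydroxyl oxygen is O5. Across the ring, N2 is an amide nitrogen bonded to C9, and C9 holds the carbonyl oxygen O8 and a benzene ring. That benzene ring bears, at its meta position, another amide carbonyl, which leads to a further piperidine with its own carboxylic acid on the ring carbon opposite the nitrogen. The hydroxyl hydrogen of that distant acid is H1. Both ends of the molecule carry acids, and a bent chain through the benzene ring joins them.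

The drawing leaves several things open. Which chair does the ring start in, and where does it go? How far does the ring pucker on the way? What happens to the shape at N2? Does the amide turn about N2-C9? Can the distant acid reach O5? And what does all this cost?

Take them in order. The chair is the one in which C11 on C7 is equatorial. The ring begins as a chair and ends as a twist-boat. The ring's puckering amplitude goes from 0.56 Å in the chair to 0.60 Å at the transition state and to 0.80 Å in the twist-boat. At the transition state the angle sum at N2 comes to 359°; it is about 355° in the chair and about 360° in the twist-boat. At the transition state the twist about N2-C9 (zero when flat) comes to about 15°. Now follow the far end of the molecule. The contact H1···O5 moves from 8.7 Å in the chair to 6.2 Å in the transition state and to 2.0 Å in the twist-boat. The potential was built to copy ωB97M-V in def2-TZVPD. With the shapes in hand, turn to your question. Gas-phase electronic energy is meant, measured from the starting minimum, unless said otherwise. The path from the chair carries a 7.7 kcal/mol barrier in electronic energy. The path was traced from a single initial conformer. For the thermal picture, take 7.6 kcal/mol as the free energy of activation at 298 K (Grimme's treatment of low modes). The second minimum sits 2.1 kcal/mol above the first in electronic energy. In free energy at 298 K the end lies at 3.2 kcal/mol against the start. The twist-boat then faces a barrier of 5.6 kcal/mol in electronic energy for the way back. Other ways out of this chair, and the other chair, were not computed.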